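The dimethoxyboryl member, `COB(OC)[C:3]1=[CH:1][C@@H:7]2[CH:9]=[CH:10][C@@:4]1(C(F)(F)F)[C:5](=O)[O:8]2`, shows the arrangement that all six members share. C4 carries the trifluoromethyl group and is bonded to the lactone carbonyl carbon C5, while C7 carries a hydrogen and the lactone oxygen O8. The carbons C1, C3, C4, C10, C9 and C7 form the carbon ring, and C5 and O8 bridge C4 and C7. C3 is the neighbour of C4 and is joined by a drawn double bond to C1, which is in turn bonded to C7. On the far side of the ring, C10 is the other neighbour of C4 and C9 the other neighbour of C7, with a second drawn double bond between them.

The reaction as drawn for this member is `COB(OC)[C:3]1=[CH:1][C@H:7]2[O:8][C:5](=O)[C@:4]1(C(F)(F)F)[CH:10]=[CH:9]2>>O=[C:5]=[O:8].COB(OC)[c:3]1[c:4](C(F)(F)F)[cH:10][cH:9][cH:7][cH:1]1`. Two bonds break, C4-C5 and C7-O8. C5 and O8 leave with the carbonyl oxygen as carbon dioxide, `O=C=O`, and the remaining carbons end up as a benzene ring. In each product, the trifluoromethyl group and the group that varies stand on the neighbouring ring carbons C4 and C3.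

The members differ only in the group on C3, which sits directly beside one breaking bond and is separated by C1 from the carbon of the other. They can be grouped by the atom that this group attaches to C3. The dimethoxyboryl member attaches boron, and the methylthio member, `CSC1=C[C@H]2C=C[C@]1(C(F)(F)F)C(=O)O2`, attaches sulfur. The 2-furyl member, `O=C1O[C@H]2C=C[C@]1(C(F)(F)F)C(c1ccco1)=C2`, and the 2-thienyl member, `O=C1O[C@@H]2C=C[C@@]1(C(F)(F)F)C(c1cccs1)=C2`, each attach a carbon of a five-membered ring, the carbon next to the ring oxygen in one and next to the ring sulfur in the other. The methyl member, `CC1=C[C@@H]2C=C[C@@]1(C(F)(F)F)C(=O)O2`, and the tert-butyl member, `CC(C)(C)C1=C[C@H]2C=C[C@]1(C(F)(F)F)C(=O)O2`, attach a saturated carbon.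

From these structures alone, the forecaster reasoned that C7 would tolerate partial positive charge as O8 left and that this charge would spread through C1 onto C3. A donor on C3 should therefore lower the barrier, and an acceptor should raise it. The forecaster judged that methylthio would be the strongest lone-pair donor and would sit lowest. It reasoned that 2-furyl would come before 2-thienyl because the furan ring should be the more electron-rich. Methyl was expected in the middle as a weak donor. The forecaster judged that tert-butyl would donate like methyl but would be pressed against the adjacent trifluoromethyl group and would sit slightly above methyl. It reasoned that the dimethoxyboryl group would remain a net acceptor through the empty boron orbital and would give the highest barrier.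

How high are the climbs? Barriers are counted from the reactant at its lowest located minimum; unless something else is named they are given in electronic energy, in the gas phase, at ωB97M-V/def2-TZVP//B3LYP-D3(BJ)/def2-SVP. For the six members, the blind forecast that the barriers would rise in the order the methylthio member, the 2-furyl member, the 2-thienyl member, the methyl member, the tert-butyl member and the dimethoxyboryl member stays open: the calculation does not settle it: in rising order of the barrier in electronic energy above the reactant at its lowest located minimum at ωB97M-V/def2-TZVP//B3LYP-D3(BJ)/def2-SVP in the gas phase: the methylthio member, 18.7 kcal/mol, and the dimethoxyboryl member, 18.8 kcal/mol, and the 2-furyl member, 18.9 kcal/mol, and the 2-thienyl member, 18.9 kcal/mol, and the methyl member, 19.0 kcal/mol, and the tert-butyl member, 19.2 kcal/mol, about the same. The full span of the series amounts to a range of 0.5 kcal/mol between the lowest and the highest value of the barrier in electronic energy above the reactant at its lowest located minimum at ωB97M-V/def2-TZVP//B3LYP-D3(BJ)/def2-SVP in the gas phase in the series. The second set of barriers in the calculation covers a range of 0.7 kcal/mol between the lowest and the highest value of the barrier in electronic energy above the reactant at its lowest located minimum at B3LYP-D3(BJ)/def2-SVP in the gas phase in the series.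

What of the reaction energy? With boron or sulfur on C3 the calculation gives a reaction energy for the dimethoxyboryl member of -44.3 kcal/mol in electronic energy between the separate, relaxed molecules of the two sides at ωB97M-V/def2-TZVP//B3LYP-D3(BJ)/def2-SVP in the gas phase and a reaction energy for the methylthio member of -44.0 kcal/mol in electronic energy between the separate, relaxed molecules of the two sides at ωB97M-V/def2-TZVP//B3LYP-D3(BJ)/def2-SVP in the gas phase. The two five-membered rings come with a reaction energy for the 2-furyl member of -45.6 kcal/mol in electronic energy between the separate, relaxed molecules of the two sides at ωB97M-V/def2-TZVP//B3LYP-D3(BJ)/def2-SVP in the gas phase and a reaction energy for the 2-thienyl member of -46.1 kcal/mol in electronic energy between the separate, relaxed molecules of the two sides at ωB97M-V/def2-TZVP//B3LYP-D3(BJ)/def2-SVP in the gas phase. The saturated groups stand at a reaction energy for the methyl member of -45.2 kcal/mol in electronic energy between the separate, relaxed molecules of the two sides at ωB97M-V/def2-TZVP//B3LYP-D3(BJ)/def2-SVP in the gas phase and a reaction energy for the tert-butyl member of -42.3 kcal/mol in electronic energy between the separate, relaxed molecules of the two sides at ωB97M-V/def2-TZVP//B3LYP-D3(BJ)/def2-SVP in the gas phase.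

The next question concerns the saddle points themselves. The bond orders are of Wiberg's kind, in the IAO basis and the charges are IAO charges, at B3LYP-D3(BJ)/def2-SVP. The transition state is early in all six members. How far has each breaking bond come? C4-C5 stands at 27% of its change in bond order at the transition state of the methylthio member, and C7-O8 stands at 51% of its change in bond order. C4-C5 stands at 30% of its change in bond order at the transition state of the 2-thienyl member, while C7-O8 stands at 49% of its change in bond order. Setting the two bonds side by side, at the transition state of the dimethoxyboryl member, C7-O8 is further along than C4-C5, and at the transition state of the tert-butyl member, C7-O8 is further along than C4-C5.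

And the length of C4-C5 at the saddle point? The optimised structures have C4-C5 measuring 1.77 Å at the transition state of the dimethoxyboryl member, C4-C5 measuring 1.77 Å at the transition state of the methylthio member and C4-C5 measuring 1.79 Å at the transition state of the 2-furyl member. The remaining three have C4-C5 measuring 1.79 Å at the transition state of the methyl member, C4-C5 measuring 1.79 Å at the transition state of the tert-butyl member and C4-C5 measuring 1.80 Å at the transition state of the 2-thienyl member.

Charges on the lactone bridge come next. The calculation places -0.40 e on O8 at the transition state of the methylthio member and 0.53 e on C5. Beside these stand -0.39 e on O8 at the transition state of the methyl member and 0.53 e on C5.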